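What does swapping the 3-furyl group for a dimethylcarbamoyl group do to the barrier when this aldehyde meets the fluorinated diene?

Let us begin with what the drawings show. The 3-furyl member is `F[C:9]([CH:5]=[CH2:6])=[CH2:3].c1cc(C[CH:7]=[O:4])co1>>F[C:9]1=[CH:5][CH2:6][C@@H:7](Cc2ccoc2)[O:4][CH2:3]1`, and the dimethylcarbamoyl member is `F[C:9]([CH:5]=[CH2:6])=[CH2:3].CN(C)C(=O)C[CH:7]=[O:4]>>CN(C)C(=O)C[C@@H:7]1[CH2:6][CH:5]=[C:9](F)[CH2:3][O:4]1`. The diene `[CH2:6]=[CH:5][C:9](=[CH2:3])F` is common to both and bears fluorine on C9. Its end C6 joins the aldehyde carbon C7, and its end C3 joins the aldehyde oxygen O4. Two bonds form, C6-C7 and C3-O4, and C5-C9 rises to a double bond, while C3-C9, C5-C6 and C7-O4 drop to single bonds. The product holds a six-membered ring with one oxygen in it.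

Now the varied group. C7 carries a methylene group in both aldehydes, `[O:4]=[CH:7]Cc1ccoc1` and `CN(C)C(=O)C[CH:7]=[O:4]`. That methylene carries the 3-furyl ring in one and the dimethylcarbamoyl group in the other. The change sits on no atom that gains a bond; it stands one carbon away from C7.

What could one say from the structures alone? The forecaster reasoned that the amide carbonyl would withdraw electrons through the methylene. It thought that this would leave C7 more electron-poor and a better acceptor for C6. The forecaster judged the furan ring to be close to neutral electronically. The forecaster expected the dimethylcarbamoyl member to have the lower barrier and guessed a size for the gap.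

The setting, unless another is named: electronic energy, ωB97M-V/def2-TZVP//B3LYP-D3(BJ)/def2-SVP, the gas phase, with a barrier measured from the separated molecules. The blind forecast that the dimethylcarbamoyl member would have the lower barrier holds: the barrier in electronic energy above the separated molecules at ωB97M-V/def2-TZVP//B3LYP-D3(BJ)/def2-SVP in the gas phase for the 3-furyl member, 28.7 kcal/mol, is higher than that for the dimethylcarbamoyl member, 26.5 kcal/mol. As for the size of the gap, the blind forecast of 1.5 kcal/mol for the gap by which the dimethylcarbamoyl member would lie below the other, both barriers taken in electronic energy above the separated molecules at ωB97M-V/def2-TZVP//B3LYP-D3(BJ)/def2-SVP in the gas phase, came out 0.7 kcal/mol too small, which counts as a hit. Taken from one member to the other, the barrier in electronic energy above the separated molecules at ωB97M-V/def2-TZVP//B3LYP-D3(BJ)/def2-SVP in the gas phase of the 3-furyl member lies 2.2 kcal/mol above that of the dimethylcarbamoyl member.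

Turn now to each member's transition state. The bond to ask about is C6-C7, on the carbon that bears the methylene, and then C3-O4. By bond order is meant the Wiberg bond order in the IAO basis, at B3LYP-D3(BJ)/def2-SVP. The transition state is central in both members. Bond by bond, the two members are about the same in the mean share of their change in bond order that the two forming bonds have made, the share of its change in bond order that C6-C7 has made, the share of its change in bond order that C3-O4 has made and the synchronicity, all at the transition state.

At the end of the step stand the two products, and the reaction energy in electronic energy between the separate, relaxed molecules of the two sides at ωB97M-V/def2-TZVP//B3LYP-D3(BJ)/def2-SVP in the gas phase for the dimethylcarbamoyl member, -26.8 kcal/mol, and that for the 3-furyl member, -26.3 kcal/mol, are about the same. The calculation also compares the two members at a second level, where the barrier in electronic energy above the separated molecules at B3LYP-D3(BJ)/def2-SVP in the gas phase for the dimethylcarbamoyl member, 19.8 kcal/mol, is lower than that for the 3-furyl member, 23.1 kcal/mol.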